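The reactant `COC(OC)[C:1]1([N+:5](=[O:9])[O-:6])CCC[CH2:3]1` is built on a five-membered carbon ring. C1, one of its ring carbons, carries two groups besides its ring bonds: the nitro group, attached through N5, and a carbon bearing two methoxy groups. C1 holds no hydrogen of its own. C3 is the ring neighbour of C1, a ring methylene, and H3 is one of its two hydrogens. In the nitro group, N5 is bonded to O6 and to O9. The chain H3, C3, C1, N5, O6 links the hydrogen to the oxygen that receives it.

The reaction as drawn is `COC(OC)[C:1]1([N+:5](=[O:9])[O-:6])CCC[CH2:3]1>>COC(OC)[C:1]1=[CH:3]CCC1.[N:5](=[O:9])[OH:6]`. The step drawn here, read from left to right, is a five-centre loss of nitrous acid from a nitroalkane.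

In what comes, by bond order is meant the Wiberg bond order in the IAO basis, by charge the IAO charge. As drawn, H3-O6 forms, and H3-C3 and C1-N5 break. C3-C1 rises to a double bond. The carbon with the two methoxy groups stays on C1 in `COC(OC)C1=CCCC1`. N5 departs with O6 and O9 as nitrous acid, `[O:9]=[N:5][OH:6]`, and O9 is doubly bonded to N5 on both sides of the drawing. The drawing leaves open how high the path climbs and where along it the transition state stands.

Throughout, unless something else is named, an energy here is an electronic energy at B3LYP-D3(BJ)/def2-SVP in the gas phase and a barrier is counted from the minimum at the reactant end of the path. The path is traced here through H3-O6, H3-C3 and C1-N5. In the calculation, the point at 2% of the stretch of the path in which the bonds change has an electronic energy at B3LYP-D3(BJ)/def2-SVP in the gas phase of 7.9 kcal/mol above the minimum at the reactant end of the path, with 2.08 Å for H3-O6 (bond order 0.02), 1.09 Å for H3-C3 (0.92), 1.71 Å for C1-N5 (0.73). The path has a single stage.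

Where does the transition state lie on this stretch? The transition state comes at 82% of the stretch of the path in which the bonds change. How high does it stand? The calculation finds a barrier that comes to 38.4 kcal/mol in electronic energy above the minimum at the reactant end of the path at B3LYP-D3(BJ)/def2-SVP in the gas phase. Beside it stands a barrier that comes to 42.0 kcal/mol in electronic energy above the minimum at the reactant end of the path at ωB97M-V/def2-TZVP//B3LYP-D3(BJ)/def2-SVP in the gas phase.

What are the distances in H3-O6, H3-C3 and C1-N5 at that saddle point? The point at 82% of the stretch of the path in which the bonds change has an electronic energy at B3LYP-D3(BJ)/def2-SVP in the gas phase of 38.4 kcal/mol above the minimum at the reactant end of the path, with 1.29 Å for H3-O6 (bond order 0.39), 1.32 Å for H3-C3 (0.44), 2.35 Å for C1-N5 (0.18). How far along their change do the three bonds stand there? At the transition state the three forming and breaking bonds stand, on average, at 61% of their change in bond order; under 40% counts as early and over 60% as late, so it is late; the per cent of the stretch measures something else, the place on the way.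

Then attention returns to H3, on its way from C3 to O6. In the computed path, the point at 98% of the stretch of the path in which the bonds change has an electronic energy at B3LYP-D3(BJ)/def2-SVP in the gas phase of 29.0 kcal/mol above the minimum at the reactant end of the path, with 1.00 Å for H3-O6 (bond order 0.72), 1.73 Å for H3-C3 (0.10), 2.41 Å for C1-N5 (0.05).

At 98% of that stretch the path is not yet at its end: the energy there lies 20.4 kcal/mol above the minimum at the product end of the path. For the whole step, the calculation arrives at a reaction energy that comes to 8.6 kcal/mol in electronic energy between the minima at the two ends of the path at B3LYP-D3(BJ)/def2-SVP in the gas phase.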